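Note to self on this step: at the reacting atoms of `FC(F)(F)[C:2]#[N+:8][S-:7].C[CH:1]=[O:3]>>C[C@@H:1]1[S:7][N:8]=[C:2](C(F)(F)F)[O:3]1` the drawing puts a trifluoromethyl group on C2, and a methyl group and a hydrogen on C1.

The step drawn here, read from left to right, is a 1,3-dipolar cycloaddition of a nitrile sulfide to a carbonyl group.

One molecule is the nitrile sulfide: C2 is triple-bonded to N8, N8 is bonded to S7, the formal plus charge sits on N8 and the formal minus charge on S7. The other molecule is acetaldehyde, with C1 double-bonded to O3. Two bonds form: C2-O3 joins the nitrile carbon to the carbonyl oxygen, and S7-C1 joins the terminal sulfur to the carbonyl carbon. As drawn, C2-N8 goes from a triple to a double bond, and O3-C1 drops to a single bond. The product is an uncharged five-membered ring, in the order C1, S7, N8, C2, O3, with neither formal charge left. C1 now bears four different substituents, namely methyl, hydrogen, S7 and O3, and the product is drawn as one enantiomer at that centre.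

The structures are the gas-phase ones throughout, and a solvent model is laid on them in single-point calculations; all barriers rest on electronic energies from B3LYP-D3(BJ)/def2-SVP; every barrier is taken from the separated molecules. This step's barrier stands at 2.0 kcal/mol in the gas phase and at 3.4 kcal/mol in a conductor-like polarizable continuum model of toluene: the change of medium shifts the barrier by +1.4 kcal/mol. In the class as counted, 52 steps, the barrier shifts by a median of +1.9 kcal/mol, in eight of ten steps by +1.2 kcal/mol to +2.7 kcal/mol; this step, itself counted, lies within that span. For a further step that belongs to this class, the class's rule gives that step's barrier in the conductor-like model of toluene as the one in the gas phase plus 1.9 kcal/mol, plus or minus 0.8 kcal/mol (so far does the span reach from its median); the margin tells how well the one medium's barrier can stand in for the other's, nothing on the continuum model's accuracy. Taking this step as the case, 2.0 kcal/mol plus 1.9 kcal/mol is 3.9 kcal/mol, beside 3.4 kcal/mol computed in the conductor-like model of toluene, so that 0.5 kcal/mol lies between the two, inside the margin; with nothing added the gap would be 1.4 kcal/mol.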